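What changes in `FC(F)(F)[C:6](=[O:1])[O:3][CH2:7][CH:2]1CCCC1>>FC(F)(F)[C:6]([OH:1])=[O:3].C1CC[C:2](=[CH2:7])C1`, and which atoms make up the ring in which the bonds change?

The ring of the reacting atoms at the saddle point has six atoms, in this sequence: C2, C7, O3, C6, O1 and H2, with H2 linking the sequence back to C2.

As drawn, from left to right, this step is an ester pyrolysis (syn elimination of an acid from a carboxylic or carbonic ester).

Start with the left side, which holds one molecule, the ester `[O:1]=[C:6]([O:3][CH2:7][CH:2]1CCCC1)C(F)(F)F`. Its carbonyl carbon, C6, bears the trifluoromethyl group and carries O1 by a double bond and O3 by a single bond. The other bond of O3 goes to C7, a methylene carbon with two hydrogens. C7 is attached to C2. The cyclopentane ring has five carbons, and C2 is one of them. C2 bears one hydrogen, H2, and its two remaining bonds go to its neighbours in that ring.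

Now the bonds. One bond forms: H2-O1. Two bonds break: H2-C2 and C7-O3. Three more change their order. C2-C7 rises to a double bond. O3-C6 rises to a double bond as well. C6-O1 drops to a single bond. The trifluoromethyl group, the two hydrogens on C7 and the other four ring carbons stand outside this list of changes.

The right side holds two molecules. In the carboxylic acid `[O:3]=[C:6]([OH:1])C(F)(F)F`, the new feature is the hydroxyl group at O1, with O3 now the carbonyl oxygen. In the hydrocarbon `[CH2:7]=[C:2]1CCCC1`, the new feature is the exocyclic double bond, which leaves C2 with no hydrogen and makes C7 a terminal methylene.

B3LYP-D3(BJ)/def2-SVP for energies, geometries and harmonic frequencies alike, an ideal gas at 298.15 K and 1 atm; in this class one molecule passes through the saddle point, and barriers count from the reactant at its lowest located minimum. The Gibbs free energy of activation is the electronic barrier plus the changes in zero-point energy and thermal enthalpy, plus the entropy term, which is minus the temperature times the change in entropy. A correction of -3.7 kcal/mol leads from 46.2 kcal/mol in electronic energy to 42.5 kcal/mol in free energy. Over 208 counted reactions of the class: a median of -4.8 kcal/mol, -5.8 kcal/mol to -3.8 kcal/mol for four in five; here it lies over that range. Among these reactions a correction of -4.8 kcal/mol brought the electronic barrier to the one in free energy, within a margin of 1.0 kcal/mol, in at least four cases in five. For this reaction the median correction gives 41.4 kcal/mol, the computed barrier 42.5 kcal/mol: a gap of 1.1 kcal/mol, outside the margin.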